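Start with what is drawn, and ask what it allows us to say: `C[C:2]#[C:3]C.Fc1ccccc1[S:4][OH:1]>>C/[CH:2]=[C:3](\C)[S@@:4](c1ccccc1F)=[O:1]`. S4 carries three things that matter here: O1, the hydrogen H1 on O1, and an aromatic ring. Across from it stand C2 and C3, the carbons of the triple bond, each with one methyl group. C2-H1 forms, C3-S4 forms and O1-H1 breaks. In the 2-fluorophenyl member, the ring has one fluorine, on the carbon next to the one bonded to S4. The pentafluorophenyl member has the partner `[OH:1][S:4]c1c(F)c(F)c(F)c(F)c1F`, with fluorine on all five free ring positions. Four ring hydrogens have been replaced, and nothing else. All of this sits on the group bonded directly to S4, an atom that gains a bond. C2, C3 and O1 carry the same neighbours in both members.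

What does the replacement do to the barrier, and what has to be known before that number means anything? First, the terms: unless something else is named, barriers are counted from the separated molecules and given in electronic energy, in the gas phase, at ωB97M-V/def2-TZVP//B3LYP-D3(BJ)/def2-SVP. Across the pair, the calculation finds that from the pentafluorophenyl member to the 2-fluorophenyl member the barrier in electronic energy above the separated molecules at ωB97M-V/def2-TZVP//B3LYP-D3(BJ)/def2-SVP in the gas phase goes down by 3.3 kcal/mol, from 19.2 kcal/mol to 15.9 kcal/mol.

A barrier is one number. What do the two transition states look like? The group stands on S4. The bond to ask about is C3-S4, then the two bonds of the moving hydrogen. By bond order is meant the Wiberg bond order in the IAO basis, by charge the IAO charge, at B3LYP-D3(BJ)/def2-SVP. How far has each bond come in each member? The two members are about the same in the share of its change in bond order that C2-H1 has made, the share of its change in bond order that C3-S4 has made, the share of its change in bond order that O1-H1 has made, the charge on C2, the charge on C3, the charge on O1 and the charge on H1, all at the transition state.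

And within each member, how do the two bonds at H1 compare? At the transition state of the pentafluorophenyl member, O1-H1 and C2-H1 are about equally far along, and O1-H1 and C2-H1 are about equally far along at the transition state of the 2-fluorophenyl member. Where on the path does each saddle point stand? The transition state is central in both members.

One reacting atom remains, S4 itself, the atom that bears the ring. What charge does it carry? The optimised structures show S4 with a charge of 0.63 e at the transition state of the 2-fluorophenyl member, and S4 with a charge of 0.65 e at the transition state of the pentafluorophenyl member.

Where does the step end? In the calculation, the reaction energy in electronic energy between the separate, relaxed molecules of the two sides at ωB97M-V/def2-TZVP//B3LYP-D3(BJ)/def2-SVP in the gas phase for the 2-fluorophenyl member, -27.1 kcal/mol, is lower than that for the pentafluorophenyl member, -23.7 kcal/mol.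

Does the comparison of barriers stand with the method used for the geometries? Computed there, the barrier in electronic energy above the separated molecules at B3LYP-D3(BJ)/def2-SVP in the gas phase for the 2-fluorophenyl member, 9.5 kcal/mol, is lower than that for the pentafluorophenyl member, 12.9 kcal/mol.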